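Which bonds have to be made and broken in `C[C@@:8](O)([CH2:6][CH:2]=[CH2:7])[CH:4]=[CH2:1]>>C/[C:8](O)=[CH:4]/[CH2:1][CH2:7][CH:2]=[CH2:6]`? As drawn, from left to right, this step is a Cope rearrangement. One bond forms, C7-C1, and one breaks, C6-C8. Now look at what you start from. The reactant is an open-chain tertiary alcohol. Its centre is C8, a stereocentre that carries four different groups: a methyl group, a hydroxyl group, a vinyl group made of C4 and C1, and an allyl group made of C6, C2 and C7. Where are the double bonds? One lies between C4 and C1, the other between C2 and C7, and both C1 and C7 are terminal methylene carbons. Walk along the chain from C1 through C4, C8, C6 and C2 to C7 and you pass six carbons. The bond C6-C8 stands in the middle of that chain, and its two ends, C1 and C7, are the atoms you have to join. At the saddle point these six reacting atoms form a ring, and its shape is a boat. What happens to the other bonds? C2-C6 rises to a double bond, and C8-C4 rises to a double bond. C7-C2 drops to a single bond, and C4-C1 drops to a single bond. What is new in the product? It is an open-chain enol: C8 is now an alkene carbon bearing the methyl and hydroxyl groups, C1 and C7 are now methylene links, and C6 is now a terminal methylene carbon. Across the C8-C4 double bond, the hydroxyl group is drawn on the side of C1 and the methyl group on the opposite side. Electronic energies in the gas phase, barriers from the reactant at its lowest located minimum; both levels on geometries from B3LYP-D3(BJ)/def2-SVP. This step's barrier is 44.8 kcal/mol at M06-2X/def2-TZVP and 47.1 kcal/mol at ωB97M-V/def2-TZVP: it moves by +2.3 kcal/mol. Over 506 steps of the class, computed alike, that change has a median of +2.2 kcal/mol; its middle eight tenths run from +1.8 kcal/mol to +2.8 kcal/mol: this step lies inside that span. A next step of this class computed alike: its barrier at M06-2X/def2-TZVP plus the class's median, give or take 0.6 kcal/mol, is what to expect at ωB97M-V/def2-TZVP: it held in eight of ten or more of these steps. For this step too the sum came within the allowance: 47.0 kcal/mol, 0.1 kcal/mol from its barrier at ωB97M-V/def2-TZVP.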